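Read the two molecules as drawn and the groups are plain to see. In the diene `C[C:4]([CH:8]=[CH2:9])=[CH2:2]`, isoprene, a methyl group sits on C4, one of the two inner carbons of the four-carbon chain C2, C4, C8, C9. The other inner carbon, C8, carries one hydrogen. The two ends of the chain, C2 and C9, are methylene ends with nothing on them but hydrogen. The methyl-bearing carbon C4 is bonded directly to C2 and stands two bonds away from C9.

In the alkene `O=C/[CH:1]=[CH:5]/C(F)(F)F`, each carbon of the double bond carries one hydrogen and one group. C1 holds the aldehyde group and C5 holds the trifluoromethyl group, and the drawing puts these two groups on opposite sides of the double bond.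

The two molecules join end to end: `C[C:4]([CH:8]=[CH2:9])=[CH2:2].O=C/[CH:1]=[CH:5]/C(F)(F)F>>C[C:4]1=[CH:8][CH2:9][C@@H:5](C(F)(F)F)[C@H:1](C=O)[CH2:2]1`. C9-C5 forms, and C2-C1 forms in the same step. C8-C4 rises to a double bond. C9-C8 drops to a single bond, C4-C2 drops to a single bond, and C5-C1 drops to a single bond as well. At the transition state the reacting atoms form a ring of six atoms, on the endo path with the diene s-cis.

The product `C[C:4]1=[CH:8][CH2:9][C@@H:5](C(F)(F)F)[C@H:1](C=O)[CH2:2]1` is a cyclohexene, a ring of six carbons with one double bond. The methyl group stays on C4, now a carbon of that ring double bond. The aldehyde group stays on C1 and the trifluoromethyl group on C5, and these two neighbouring ring carbons are both stereocentres. The methylene C2 stands between C1 and C4, and the methylene C9 stands between C5 and C8.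

49 reactions that we have computed ourselves make up a card of this reaction's class: each, as drawn, a Diels-Alder reaction, each with a path that joins its two ends; all of them are computed here along the path that puts the dienophile's carbonyl, cyano or nitro group endo (under the diene, towards its two inner carbons) and places the carbon that bears it 1,3 to the diene's substituted carbon on the new ring, and pair a 2-substituted open-chain diene with an (E)-1,2-disubstituted alkene. At ωB97M-V/def2-TZVP//B3LYP-D3(BJ)/def2-SVP in the gas phase, all energies are electronic; a barrier counts from the separated molecules. The card's barriers have a median of 19.3 kcal/mol; eight of ten lie between 15.5 kcal/mol and 25.4 kcal/mol. The card's test on itself: each member is left out in turn and given the median of the others; the mean absolute error is 3.1 kcal/mol, and 37% of the estimates lie within two kcal/mol. The card's estimate for this reaction, made without it, comes to 19.3 kcal/mol. Computed for this reaction itself, the barrier is 13.0 kcal/mol. Against the card's middle eight tenths this barrier lies under the span's lower end. The estimate came out 6.3 kcal/mol too high, a miss larger than the card's mean error of 3.1 kcal/mol. At the saddle point, C9-C5 measures 2.07 Å to 2.22 Å in eight of ten of the card's reactions, 2.15 Å by the card's estimate and 2.12 Å in the calculation; C2-C1 measures 2.24 Å to 2.47 Å in eight of ten of the card's reactions, 2.32 Å by the card's estimate and 2.48 Å in the calculation. The saddle point is early, judged by how far the bond changes have come.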